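`C=CC[N+:2](=[CH2:4])[O-:7].O=C(C(F)(F)F)[CH:6]=[CH2:8]`

Before any number is trusted, the bookkeeping of bonds has to be settled. C4-C8 forms and O7-C6 forms. C4-N2 drops to a single bond, and C8-C6 drops to a single bond as well. The two reactants are `C=CC[N+:2](=[CH2:4])[O-:7]` and `[CH2:8]=[CH:6]C(=O)C(F)(F)F`, and the product is `C=CC[N:2]1[CH2:4][CH2:8][C@H:6](C(=O)C(F)(F)F)[O:7]1`, which holds a ring of five members built from N2, C4, C8, C6 and O7. The whole change reads `C=CC[N+:2](=[CH2:4])[O-:7].O=C(C(F)(F)F)[CH:6]=[CH2:8]>>C=CC[N:2]1[CH2:4][CH2:8][C@H:6](C(=O)C(F)(F)F)[O:7]1`. At the transition state the reacting atoms form a ring of five atoms, and its shape is exo, with the ketone's carbonyl group s-cis to the reacting C8-C6 double bond.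

What has to be known next? How high is the barrier, and what exactly does that word refer to? A convention must be fixed at this point: unless something else is named, an energy here is an electronic energy at ωB97M-V/def2-TZVP on geometries from B3LYP-D3(BJ)/def2-SVP in the gas phase, and a barrier is counted from the separated molecules. With that settled, the calculation finds a 4.3 kcal/mol barrier in electronic energy above the separated molecules at ωB97M-V/def2-TZVP//B3LYP-D3(BJ)/def2-SVP in the gas phase.

Is that the only place from which the count can begin? What does the same saddle point cost once the two molecules have already met? The answer for this pair is a 13.6 kcal/mol barrier in electronic energy above the complex of the two partners at ωB97M-V/def2-TZVP//B3LYP-D3(BJ)/def2-SVP in the gas phase.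

How far apart do the two zeros lie at the level of the geometry itself? Computed there, counted from the complex of the two partners the barrier in electronic energy at B3LYP-D3(BJ)/def2-SVP in the gas phase is 12.6 kcal/mol higher than counted from the separated molecules. The depth of the complex is no sharp number here: in a double-zeta basis close partners borrow each other's basis functions, and that lowers both the complex and the transition state by a few kcal/mol against the separated molecules.

Then the other thing a sceptic asks: what does the same set of geometries give when the energy is taken with other methods? Set side by side, the barrier in electronic energy above the separated molecules in the gas phase, always with the saddle point and the minima on both sides as optimised at B3LYP-D3(BJ)/def2-SVP, comes to -2.5 kcal/mol at B3LYP-D3(BJ)/def2-SVP, -4.4 kcal/mol at PBE0-D3(BJ)/def2-SVP, 3.2 kcal/mol at ωB97X-D/6-311+G(d,p) and 4.3 kcal/mol at ωB97M-V/def2-TZVP. What is the size of each step away from the geometry's own level? For one of them, in electronic energy in the gas phase, the change from B3LYP-D3(BJ)/def2-SVP to PBE0-D3(BJ)/def2-SVP//B3LYP-D3(BJ)/def2-SVP lowers the barrier, counted from the separated molecules, by 1.9 kcal/mol. For the other, in electronic energy in the gas phase, the change from B3LYP-D3(BJ)/def2-SVP to ωB97X-D/6-311+G(d,p)//B3LYP-D3(BJ)/def2-SVP raises the barrier, counted from the separated molecules, by 5.8 kcal/mol.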